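Bonds to track in `O=[c:2]1[o:5][c:6](-c2ccccc2)[n:8][n:7]1-c1ccc(Br)cc1>>O=[C:2]=[O:5].Brc1ccc([N-:7][N+:8]#[C:6]c2ccccc2)cc1`: C6-O5 and N7-C2 break, C6-N8 and C2-O5 change order, and no bond forms between atoms that started out unbonded. As drawn, from left to right, this step is a loss of carbon dioxide from a 1,3,4-oxadiazol-2(3H)-one to a nitrile imine.

Reading the reactant: one five-membered ring, closed through C2, O5, C6, N8 and N7 in that order. C2 is the carbonyl carbon, bearing an exocyclic oxygen and sitting between the ring oxygen O5 and the ring nitrogen N7. C6 is the other ring carbon; it is bonded to O5, carries an unsubstituted phenyl group, and in the drawn form has its double bond to N8. N7 is bonded to C2 and N8 and carries the aryl group, a phenyl ring with bromine para to N7. N8 has no substituent at all; its neighbours are C6 and N7.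

Those two breaks open the ring at two places, and the unit cut out holds C2, O5 and the carbonyl oxygen. The nitrogen-nitrogen bond, the bromine and both aromatic substituents stay as drawn.

That cut-out unit is carbon dioxide: C2-O5 rises to a double bond, and C2 now bears two doubly bonded oxygens. The remainder is an open chain running from the aryl group through N7 and N8 to C6 and its phenyl. New in it: C6-N8 is drawn as a triple bond, N8 bears a formal positive charge, and N7 bears a formal negative one.

The geometries come from B3LYP-D3(BJ)/def2-SVP; the barriers, electronic energies in the gas phase, count from the reactant at its lowest located minimum. This step's barrier reads 59.2 kcal/mol at M06-2X/def2-TZVP and 60.0 kcal/mol at ωB97M-V/def2-TZVP, a move by +0.8 kcal/mol. The class's own record, 35 steps computed alike: a median move of +0.7 kcal/mol, eight of ten from +0.5 kcal/mol to +1.4 kcal/mol: this step lies inside that span. Add the class's median to a barrier at M06-2X/def2-TZVP: in eight of ten or more of these steps the sum lay within 0.7 kcal/mol of the barrier at ωB97M-V/def2-TZVP; on a next step of the class allow for as much. Held against this step: the sum, 59.9 kcal/mol, lies 0.1 kcal/mol from the barrier at ωB97M-V/def2-TZVP, 60.0 kcal/mol: inside the allowance.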